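Read from the drawing of `C[c:6]1o[c:8](O)[cH:2][c:7]1N>>C[C@@:6]12O[C@:8]1(O)[CH:2]=[C:7]2N`, the reacting atoms carry their groups plainly: a methyl group on C6, a hydroxyl group on C8, an amino group on C7, and one hydrogen on C2. The bonds that change in this step: a carbon-carbon bond forms, an aromatic carbon-carbon bond becomes a double bond, two aromatic carbon-carbon bonds become single bonds and two aromatic carbon-oxygen bonds become single bonds; the members of its class, steps that start from one molecule, drawn from a public data set and recomputed here, share this pattern. For the class it counts which bonds change and which of them share an atom, nothing else in the molecule; no member has more than 10 non-hydrogen atoms. The reactant is a furan with three substituents. Its five-membered ring runs from C6 through the ring oxygen to C8, then on to C2 and C7, and C7 closes back to C6. C6 and C8 are the two carbons bound to the ring oxygen, and the drawing shows no bond between them. In the step a new bond C8-C6 forms across the ring. C8-C2 drops to a single bond, C6-C7 drops to a single bond, and C7-C2 rises to a double bond. The product is a bicycle whose two rings share the new bond: a three-membered ring of C6, the oxygen and C8, and a four-membered ring of C6, C8, C2 and C7. C6 now bears the methyl group, the oxygen, C8 and C7; C8 bears the hydroxyl group, the oxygen, C6 and C2. C2 bears its hydrogen and C7 its amino group, at the two ends of the new double bond. One level throughout, B3LYP-D3(BJ)/def2-SVP, gas phase, geometries and harmonic frequencies included; in this class one molecule passes through the saddle point; each barrier is taken from the minimum at the reactant end of the path. At absolute zero the vibrations still hold energy, the zero-point energy; its change up to the saddle point corrects the electronic barrier. This step's barrier: 79.4 kcal/mol in electronic energy, 76.8 kcal/mol with zero-point energy; the correction is -2.6 kcal/mol. Among 57 steps of this class the correction runs from -3.2 kcal/mol to -2.1 kcal/mol in four cases of five, with -2.8 kcal/mol as its median; the step told here lies inside that range. An estimate for a further step of the class: its electronic barrier with 2.8 kcal/mol taken off, give or take 0.7 kcal/mol; at least four counted steps in five bear that out. 79.4 kcal/mol less 2.8 kcal/mol leaves 76.6 kcal/mol; computed: 76.8 kcal/mol; the gap, 0.2 kcal/mol, lies inside the margin.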